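Which groups sit at the reacting atoms of `CC(C)/[CH:8]=[S+:3]/[O-:5].c1coc([CH:4]=[CH2:9])n1>>CC(C)[C@@H:8]1[S:3][O:5][C@@H:4](c2ncco2)[CH2:9]1`? An isopropyl group stands on C8, which is double-bonded to S3, and S3 carries O5. An oxazole ring stands on C4, and C9 is the methylene end of the vinyl group. Two bonds must form: C8-C9 forms and O5-C4 forms. C8-S3 drops to a single bond, and C9-C4 drops to a single bond. The product ring holds C8, S3, O5, C4 and C9.

The step drawn here, read from left to right, is a 1,3-dipolar cycloaddition of a sulfine (a thiocarbonyl oxide) to an alkene.

What has to be known first is the cost of reaching the saddle point. The forecaster pictured the carbon-carbon bond forming ahead of the carbon-oxygen bond. It reasoned that such an asynchronous saddle point should keep the climb contained. What has to be known next is the balance of the whole step. The forecaster reasoned that trading a weak carbon-sulfur pi bond and a carbon-carbon pi bond for two new single bonds should be clearly exothermic. It expected the weak sulfur-oxygen single bond, the new ring and the lost conjugation of the vinyl group with the oxazole to temper that.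

How high is the saddle point, then? Unless something else is named, an energy here is an electronic energy at ωB97M-V/def2-TZVP on geometries from B3LYP-D3(BJ)/def2-SVP in the gas phase, and a barrier is counted from the separated molecules. The path computed for this step runs through the exo saddle point. The calculation places it at a barrier of 16.3 kcal/mol in electronic energy above the separated molecules at ωB97M-V/def2-TZVP//B3LYP-D3(BJ)/def2-SVP in the gas phase. Concerning that climb, the blind forecast of 16.0 kcal/mol for the barrier in electronic energy above the separated molecules at ωB97M-V/def2-TZVP//B3LYP-D3(BJ)/def2-SVP in the gas phase was 0.3 kcal/mol too low, which counts as a hit.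

Is one number enough? Counting zero-point vibration yields a barrier of 17.7 kcal/mol in electronic energy with zero-point energy above the separated molecules at ωB97M-V/def2-TZVP//B3LYP-D3(BJ)/def2-SVP in the gas phase. Enthalpy comes next, with a barrier of 17.1 kcal/mol in enthalpy above the separated molecules at ωB97M-V/def2-TZVP//B3LYP-D3(BJ)/def2-SVP in the gas phase. And free energy? The saddle point then stands at a barrier of 30.7 kcal/mol in free energy (harmonic, 1 atm) above the separated molecules at ωB97M-V/def2-TZVP//B3LYP-D3(BJ)/def2-SVP in the gas phase. Going from electronic energy to free energy (harmonic, 1 atm) at B3LYP-D3(BJ)/def2-SVP in the gas phase raises the barrier, counted from the separated molecules, by 14.4 kcal/mol.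

How far can a harmonic count of the softest vibrations be trusted? The treatment after Grimme gives each vibration an entropy between that of a harmonic oscillator and that of a free rotor, closer to the rotor the softer the vibration, while zero-point energy and enthalpy stay harmonic. That treatment gives a barrier of 31.6 kcal/mol in free energy (low modes after Grimme, 1 atm) above the separated molecules at ωB97M-V/def2-TZVP//B3LYP-D3(BJ)/def2-SVP in the gas phase.

One choice remains open: the standard state. The harmonic route arrives at a barrier of 28.8 kcal/mol in free energy (harmonic, 1 M) above the separated molecules at ωB97M-V/def2-TZVP//B3LYP-D3(BJ)/def2-SVP in the gas phase. The route after Grimme arrives at a barrier of 29.7 kcal/mol in free energy (low modes after Grimme, 1 M) above the separated molecules at ωB97M-V/def2-TZVP//B3LYP-D3(BJ)/def2-SVP in the gas phase.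

Where does the step lead? The separate molecules show a reaction energy of -34.5 kcal/mol in electronic energy between the separate, relaxed molecules of the two sides at ωB97M-V/def2-TZVP//B3LYP-D3(BJ)/def2-SVP in the gas phase. The blind forecast of -32.0 kcal/mol for the reaction energy in electronic energy between the separate, relaxed molecules of the two sides at ωB97M-V/def2-TZVP//B3LYP-D3(BJ)/def2-SVP in the gas phase was 2.5 kcal/mol too high. The path ends with a reaction energy of -28.9 kcal/mol in electronic energy between the minima at the two ends of the path at ωB97M-V/def2-TZVP//B3LYP-D3(BJ)/def2-SVP in the gas phase. The same two minima also show a reaction energy of -33.0 kcal/mol in electronic energy between the minima at the two ends of the path at B3LYP-D3(BJ)/def2-SVP in the gas phase.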